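The question: which bonds change, and between which named atoms, in `Clc1ccc([C@H:1]2[CH:4]=[CH:3][CH2:6][CH:9]=[CH:2]2)cc1>>Clc1ccc(-[c:1]2[cH:4][cH:3][cH:6][cH:9][cH:2]2)cc1.[H][H]`? As drawn, from left to right, this step is a loss of dihydrogen from a cyclohexa-1,4-diene to an arene.

One bond has to be made, H1-H6, and two have to be broken, H1-C1 and C6-H6. The reactant holds a six-membered carbon ring, read round as C1, C4, C3, C6, C9, C2 and back to C1. Two of its atoms, C1 and C6, are saturated, and they stand opposite each other in the ring: C4 and C3 lie between them on one side, C2 and C9 on the other. C1 bears H1 and a chlorophenyl group, whose chlorine stands para to the carbon attached to C1. C6 is a methylene carbon, bearing H6 and a further hydrogen that stays in place. The drawn double bonds are C4-C3 and C9-C2, and each of these four carbons bears one hydrogen, which the step leaves untouched. The chlorophenyl ring has no bond among those that change.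

H1 and H6 end as free dihydrogen, the second product. Round the six-membered ring, C1-C4, C1-C2, C3-C6 and C6-C9 gain double-bond character, while C4-C3 and C9-C2 give up double-bond character. The new ring is a benzene ring, and the main product is a chlorobiphenyl, with two aromatic rings joined through C1. C1 now bears the chlorophenyl group as its sole substituent, and C6 bears its one remaining hydrogen.

Both barriers count from the reactant at its lowest located minimum, at B3LYP-D3(BJ)/def2-SVP in the gas phase, with geometries and harmonic frequencies of that level; in this class one molecule passes through the saddle point. Added here is the change in zero-point energy, the energy that a molecule's vibrations keep even at absolute zero. 45.2 kcal/mol in electronic energy, 40.1 kcal/mol with zero-point energy: a correction of -5.1 kcal/mol. 74 reactions of the class are counted: their median correction is -4.6 kcal/mol, and four of five run from -5.0 kcal/mol to -4.4 kcal/mol. A margin of 0.4 kcal/mol around the electronic barrier less 4.6 kcal/mol took in at least four in five of these reactions: keep it for a further reaction. 45.2 kcal/mol less 4.6 kcal/mol leaves 40.6 kcal/mol; computed: 40.1 kcal/mol; the gap, 0.5 kcal/mol, lies outside the margin.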